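How high is the barrier of this step, and which of the numbers quoted for it should I call the barrier?

Let us begin with what sits on the reacting atoms: `C/[C:9]([N:2]=[N+:6]=[N-:1])=[N:8]\c1ccc(-c2ncco2)cc1>>C[c:9]1[n:2][n:6][n:1][n:8]1-c1ccc(-c2ncco2)cc1`. C9 bears a methyl group and is double-bonded to N8. N2 is the azide nitrogen bonded to C9, and N1 is the terminal nitrogen of that chain, with N6 between them. N8 carries the aryl ring, and that ring has an oxazolyl group at its para position. N8-N1 is the one bond that forms, and no bond breaks. The new ring of the product has five atoms, one carbon and four nitrogens.

The step drawn here, read from left to right, is an azide-tetrazole ring closure.

Before anyone computes a thing, what might the structures promise? The forecaster reasoned that the drawn geometry put the azide chain on the same side as the lone pair of N8. The forecaster concluded that no isomerisation would be needed. It thought that the main cost would be bending the azide until N1 could reach N8. It judged that the effects of the aryl group would roughly cancel. The forecaster expected the preorganised substrate to have a somewhat reduced barrier. The forecaster also expected the step to run clearly downhill, since a new nitrogen-nitrogen bond would form and the ring would gain stabilisation. It thought that lone-pair repulsion among the adjacent nitrogens would give some of that back.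

Now for the calculation, and first its convention: unless something else is named, an energy here is an electronic energy at ωB97M-V/def2-TZVP on geometries from B3LYP-D3(BJ)/def2-SVP in the gas phase, and a barrier is counted from the minimum at the reactant end of the path. For this saddle point the calculation arrives at a barrier in electronic energy above the minimum at the reactant end of the path at ωB97M-V/def2-TZVP//B3LYP-D3(BJ)/def2-SVP in the gas phase that comes to 15.1 kcal/mol. On the height of the climb, the blind forecast of 19.0 kcal/mol for the barrier in electronic energy above the minimum at the reactant end of the path at ωB97M-V/def2-TZVP//B3LYP-D3(BJ)/def2-SVP in the gas phase lies 3.9 kcal/mol over the calculated value.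

Every barrier from here on belongs to that one saddle point, and what changes is the kind of energy we count. So let us take the kinds one at a time. What happens once the molecule vibrates? Next comes a barrier in electronic energy with zero-point energy above the minimum at the reactant end of the path at ωB97M-V/def2-TZVP//B3LYP-D3(BJ)/def2-SVP in the gas phase that comes to 14.5 kcal/mol. And the thermal terms? One rung on stands a barrier in enthalpy above the minimum at the reactant end of the path at ωB97M-V/def2-TZVP//B3LYP-D3(BJ)/def2-SVP in the gas phase that comes to 14.0 kcal/mol.

Now we reach the quantity that enters the rate of a step, the cost of reaching the saddle point at a given temperature. The plain treatment yields a barrier in free energy (harmonic, 1 atm) above the minimum at the reactant end of the path at ωB97M-V/def2-TZVP//B3LYP-D3(BJ)/def2-SVP in the gas phase that comes to 15.2 kcal/mol. Changing the standard state, the calculation has a barrier in free energy (harmonic, 1 M) above the minimum at the reactant end of the path at ωB97M-V/def2-TZVP//B3LYP-D3(BJ)/def2-SVP in the gas phase that comes to 15.2 kcal/mol. Handling the low modes separately yields a barrier in free energy (low modes after Grimme, 1 atm) above the minimum at the reactant end of the path at ωB97M-V/def2-TZVP//B3LYP-D3(BJ)/def2-SVP in the gas phase that comes to 15.1 kcal/mol. The last rung of the ladder holds a barrier in free energy (low modes after Grimme, 1 M) above the minimum at the reactant end of the path at ωB97M-V/def2-TZVP//B3LYP-D3(BJ)/def2-SVP in the gas phase that comes to 15.1 kcal/mol.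

Where does the step lead? The geometry method has a reaction energy in electronic energy between the minima at the two ends of the path at B3LYP-D3(BJ)/def2-SVP in the gas phase that comes to -11.2 kcal/mol. The step ends with a reaction energy in electronic energy between the minima at the two ends of the path at ωB97M-V/def2-TZVP//B3LYP-D3(BJ)/def2-SVP in the gas phase that comes to -17.5 kcal/mol. The blind forecast of -16.0 kcal/mol for the reaction energy in electronic energy between the minima at the two ends of the path at ωB97M-V/def2-TZVP//B3LYP-D3(BJ)/def2-SVP in the gas phase lies 1.5 kcal/mol over the calculated value and counts as a hit.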